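`c1ccc(Cn2cc(COc3ccccc3[CH:5]=[O:6])nn2)cc1.[RuH:3]<-1<-2<-3<-4<-5<-6(<-[c]7([cH]1[cH]2[c]5(C(C)C)[cH]4[cH]37)C)[O]CC[NH:4]6C`

We begin with the organic partner, an aryl aldehyde: C5 is bonded to O6 and to a benzene ring, and the neighbouring ring position carries an ether arm ending in a benzyl triazole. Its partner on our board is a ruthenium hydride complex, and together they make this step: `c1ccc(Cn2cc(COc3ccccc3[CH:5]=[O:6])nn2)cc1.[RuH:3]<-1<-2<-3<-4<-5<-6(<-[c]7([cH]1[cH]2[c]5(C(C)C)[cH]4[cH]37)C)[O]CC[NH:4]6C>>c1ccc(Cn2cc(COc3ccccc3[CH2:5][OH:6])nn2)cc1.[Ru:3]<-1<-2<-3<-4<-56([N:4](C)CC[O]6)<-[cH]6[c]5([cH]4[cH]3[c]2([cH]16)C)C(C)C`. The ligands on Ru3 at the start include cymene and an amino alkoxide. We also read H3 on Ru3, while N4 holds H4 and a methyl group. The step is a transfer of two hydrogens, one from ruthenium and one from nitrogen, to a carbonyl group. In the drawing C5-H3 and O6-H4 form, and Ru3-H3 and N4-H4 break. The neural network potential OrbMol v2 supplied the energies and coordinates. The two drawn molecules lie together as one complex at the start and at the end.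

The forecaster had the structures, the type of step, the method and a remark on the start, and no number. The forecaster reasoned that an electron-rich metal, fed by the ring ligand and the alkoxide oxygen, pushed out the hydride on Ru3, while the bond to the metal made the proton on N4 acidic. It judged the aldehyde an unhindered and strongly electrophilic acceptor, tempered a little by the ether donor on the ring, and it expected a small barrier, with no entropy or association cost counted from the associated complex. It expected the hydride to run ahead, with the proton following late in one concerted, asynchronous event. It treated the placement of the aryl ring as a minor matter, a lost contact with the ring ligand set against an avoided clash. It placed the saddle point early to middling on a downhill path, with the bond to the metal stretched a little and C5 still far from H3. For the overall energy, it weighed the gain from reducing an aldehyde against the cost of leaving an unsaturated amido metal, helped by donation from N4 and by a hydrogen bond from the product alcohol, and it expected a modest exotherm.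

Now we put the calculation on the board. OrbMol v2 approximates ωB97M-V/def2-TZVPD, and a small network taught at this level on similar steps corrected its electronic energies. Zero-point energy is left out of the electronic energies, and a hydrogen moves in this step. Gas-phase electronic energy is meant, measured from the starting form. How much energy does the step ask of us? We write down a climb of 11.5 kcal/mol to the saddle point. A single conformer and arrangement of the partners was followed, and a lower one may exist. The step ends 2.5 kcal/mol below its start. Beside it we note 14.0 kcal/mol for the reverse step. Now we hold the forecast against these figures. On the barrier the forecaster named 7.0 kcal/mol, which is 4.5 kcal/mol too low. For the end minus the start the guess stood at -6.0 kcal/mol, 3.5 kcal/mol too low.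

Where do the two moving hydrogens sit? At the transition state C5-H3 comes to 1.22 Å, and O6-H4 is 1.39 Å at the transition state. Ru3-H3 is 1.95 Å in the transition state, and N4-H4 is 1.14 Å in the transition state. We add the frame around them. At the transition state Ru3-N4 reads 2.12 Å, and O6-C5 is 1.32 Å in the transition structure. At the transition state the angle Ru3-H3-C5 comes to 146°, and at the transition state the angle N4-H4-O6 comes to 171°. The hydride still bridges metal and carbon at the saddle point, nearer to carbon, while the proton is on the move. We set the forecast geometry beside this picture. The forecast of 1.60 Å for C5-H3 in the transition structure proved 0.38 Å too long. The forecast of 1.72 Å for Ru3-H3 at the saddle point proved 0.23 Å too short. The aromatic ring on C5 points away from the ring ligand of Ru3, and the opposite arrangement was not computed. The path runs through to the alcohol, and it is less sure that no ion pair, with the hydride alone moved, lies on the way behind a saddle point of its own. No bond lengths are given for the start and the end, as too few were checked.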